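Student: Looking at `[N-:8]=[N+:7]=[O:2].COC[CH:1]=[CH2:6]>>COC[C@H:1]1[N:8]=[N:7][O:2][CH2:6]1`, which bonds have to be made and which have to be broken?

Tutor: O2-C6 and N8-C1 have to be made, while O2-N7 and C6-C1 each drops from a double bond to a single bond. The step drawn here, read from left to right, is a 1,3-dipolar cycloaddition of nitrous oxide to an alkene. On the left stands nitrous oxide, a chain of three atoms with N7 in the middle, drawn with a negative charge on N8 and a positive charge on N7. Its partner is an alkene whose double bond joins C1 to C6. C6 is a methylene end, and C1 carries one hydrogen and a methoxymethyl group. On the right stands a single neutral molecule with a ring of five atoms, running C1, N8, N7, O2, C6 and back to C1. The one double bond of this ring joins N7 and N8. C6 is a ring methylene, and C1, drawn as a stereocentre, bears the methoxymethyl group outside the ring.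

A reaction energy is the difference between the separate, relaxed molecules of the two sides; one set of geometries, optimised at B3LYP-D3(BJ)/def2-SVP, serves both levels; all energies are electronic energies in the gas phase. From B3LYP-D3(BJ)/def2-SVP to B3LYP-D3(BJ)/def2-TZVP this step's reaction energy goes from -8.9 kcal/mol to -5.1 kcal/mol, a shift of +3.8 kcal/mol. Within the class, over 152 counted steps, the same change of level shifts the reaction energy by +4.0 kcal/mol in the median, by +3.4 kcal/mol to +4.7 kcal/mol in eight of ten; this step, one of those counted, lies inside that span. Given a further step of the class, the estimate of the reaction energy at B3LYP-D3(BJ)/def2-TZVP is the value at B3LYP-D3(BJ)/def2-SVP plus 4.0 kcal/mol; the margin is 0.7 kcal/mol, as far as that span reaches from the median; the margin tells how well the one level can stand in for the other in this class, not how accurate either is. This step by the rule: -8.9 kcal/mol plus 4.0 kcal/mol comes to -4.9 kcal/mol; the value computed at B3LYP-D3(BJ)/def2-TZVP is -5.1 kcal/mol, 0.2 kcal/mol away, inside the margin.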